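`O=[N+]([O-])c1ccc(/[CH:3]=[CH:4]\[CH2:8][O:6][CH:2]=[CH2:9])cc1`

Six atoms, one ring: C3, C4, C8, O6, C2 and C9. That ring is where I start. The step as drawn is `O=[N+]([O-])c1ccc(/[CH:3]=[CH:4]\[CH2:8][O:6][CH:2]=[CH2:9])cc1>>O=[N+]([O-])c1ccc([C@@H:3]([CH2:9][CH:2]=[O:6])[CH:4]=[CH2:8])cc1`. I read the reactant as a chain. C3 carries the benzene ring with its nitro group and is double-bonded to C4. C4 is joined to C8, C8 to O6, O6 to C2, and C2 is double-bonded to C9, a methylene end. The two ends of the chain are C3 and C9, so a link between them closes the ring. In the product, C3 carries the benzene ring, C4 and C9. C2 has its double bond to O6, and C4 has its double bond to C8.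

Now I commit to the bookkeeping. C9-C3 forms. O6-C8 breaks. C2-O6 rises to a double bond, and C8-C4 rises to a double bond. C9-C2 drops to a single bond, and C4-C3 drops to a single bond. As drawn, from left to right, this step is a Claisen-type [3,3]-sigmatropic rearrangement of an allyl vinyl or allyl aryl ether, sulfide or amine. At the transition state the reacting atoms form a ring of six atoms, in a boat.

Before I walk the path, I fix my terms. Unless the sentence names something else, read every energy as electronic energy at B3LYP-D3(BJ)/def2-SVP in the gas phase and every barrier as measured from the minimum at the reactant end of the path. The bond orders are of Wiberg's kind, in the IAO basis.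

I keep my eye on C9-C3 and O6-C8. At 1% of the stretch of the path in which the bonds change, the electronic energy at B3LYP-D3(BJ)/def2-SVP in the gas phase is 17.2 kcal/mol above the minimum at the reactant end of the path, with C9-C3 at 2.81 Å (bond order 0.02), O6-C8 at 1.50 Å (0.87).

Next, the top. How high is the saddle point? The calculation finds a 33.5 kcal/mol barrier at B3LYP-D3(BJ)/def2-SVP in the gas phase, in electronic energy, above the minimum at the reactant end of the path. Beside it stands a 40.6 kcal/mol barrier at ωB97M-V/def2-TZVP//B3LYP-D3(BJ)/def2-SVP in the gas phase, in electronic energy, above the minimum at the reactant end of the path.

Where does the transition state lie? 41% of the stretch of the path in which the bonds change lies before the transition state. How far have the two bonds changed there? The two forming and breaking bonds have made 45% of their change in bond order at the transition state, on average: by that measure (under 40% early, over 60% late) it is central; where it lies on the way, in per cent of the stretch, is another measure. What do C9-C3 and O6-C8 look like at that saddle point? At 41% of the stretch of the path in which the bonds change, the electronic energy at B3LYP-D3(BJ)/def2-SVP in the gas phase is 33.5 kcal/mol above the minimum at the reactant end of the path, with C9-C3 at 2.49 Å (bond order 0.27), O6-C8 at 2.02 Å (0.35). Which of them has come further? O6-C8 is further along than C9-C3 at the transition state.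

Settled. Do the two bonds change together or one after the other? Along the path C9-C3 lags behind O6-C8. Where does each bond reach the midpoint of its change? O6-C8 reaches half of its change at 32% of the stretch of the path in which the bonds change, and C9-C3 reaches half of its change at 59% of that stretch. Along the path the bonds change in one stage.

I return to C9-C3 and O6-C8. At 97% of the stretch of the path in which the bonds change, the electronic energy at B3LYP-D3(BJ)/def2-SVP in the gas phase is 6.2 kcal/mol above the minimum at the reactant end of the path, with C9-C3 at 1.71 Å (bond order 0.88), O6-C8 at 2.50 Å (0.02). At 97% of that stretch the path is not yet at its end: the energy there lies 19.1 kcal/mol above the minimum at the product end of the path. The step has a reaction energy of -12.9 kcal/mol at B3LYP-D3(BJ)/def2-SVP in the gas phase, in electronic energy, between the minima at the two ends of the path.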